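Student: How high is the barrier of this fragmentation, and what does each level of theory give for it?

Tutor: Start with the structures as drawn. The reactant `CC[CH2:8][NH:1][CH2:5][CH2:9]O` is a secondary amine. On one side N1 bears a propyl chain, whose carbon next to nitrogen is C8, and C8 holds the hydrogen H8. On the other side N1 bears the methylene carbon C5, which is joined to C9, the carbon that carries the hydroxyl group. The products are `CC/[CH:8]=[NH+:1]\[CH2-:5]` and `O[CH3:9]`. Reading from one side of the arrow to the other, C9-C5 breaks, C8-H8 breaks, and C9-H8 forms. The hydrogen leaves C8 and ends on C9, so the hydroxymethyl end departs as methanol. In the drawn product C8-N1 rises to a double bond, N1 carries a formal positive charge and C5 a formal negative one. At the saddle point the reacting atoms form a ring of five atoms: H8, C8, N1, C5 and C9.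

Now the energies need a convention. Here what follows is electronic energy at B3LYP-D3(BJ)/def2-SVP in the gas phase wherever nothing else is named, with each barrier counted from the minimum at the reactant end of the path. The saddle point and the minima on both sides of it were optimised at that level, and the two remaining levels are single points on those structures.

How high is the climb at the geometry's own level, and what do the two single-point levels make of it? In the calculation, keeping the structures of the saddle point and of the minima on both sides as B3LYP-D3(BJ)/def2-SVP gave them, the barrier in electronic energy above the minimum at the reactant end of the path in the gas phase is 80.1 kcal/mol at B3LYP-D3(BJ)/def2-SVP, 86.9 kcal/mol at M06-2X/def2-TZVP and 87.4 kcal/mol at ωB97M-V/def2-TZVP.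

What of the energy between the two ends of the path? The geometry's own level yields a reaction energy in electronic energy between the minima at the two ends of the path at B3LYP-D3(BJ)/def2-SVP in the gas phase that comes to 38.8 kcal/mol. Next comes a reaction energy in electronic energy between the minima at the two ends of the path at M06-2X/def2-TZVP//B3LYP-D3(BJ)/def2-SVP in the gas phase that comes to 45.4 kcal/mol. The third level has a reaction energy in electronic energy between the minima at the two ends of the path at ωB97M-V/def2-TZVP//B3LYP-D3(BJ)/def2-SVP in the gas phase that comes to 46.5 kcal/mol.

That leaves the shifts of the barrier, taken in the same order of levels. For the first single-point level, set against B3LYP-D3(BJ)/def2-SVP, M06-2X/def2-TZVP//B3LYP-D3(BJ)/def2-SVP raises the barrier, counted from the minimum at the reactant end of the path, by 6.8 kcal/mol, both in electronic energy in the gas phase. For the second, set against B3LYP-D3(BJ)/def2-SVP, ωB97M-V/def2-TZVP//B3LYP-D3(BJ)/def2-SVP raises the barrier, counted from the minimum at the reactant end of the path, by 7.3 kcal/mol, both in electronic energy in the gas phase.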